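`[CoH:6]<-1(<-[C-]#[O+])(<-[CH:5](Cn2c(=O)/c([nH]c(/c2=C/c2cc(OC)ccc2)=O)=C/CC)=[CH2:3]1)(<-[C-:2]#[O+])<-[P:1](c1ccccc1)(C)C`

The organic partner is a diketopiperazine with a propylidene group and a methoxybenzylidene group on its six-membered ring; the allyl group on one ring nitrogen is held side-on on Co6 through the alkene C5-C3, and Co6 also carries the hydride H6. The step is drawn here. `[CoH:6]<-1(<-[C-]#[O+])(<-[CH:5](Cn2c(=O)/c([nH]c(/c2=C/c2cc(OC)ccc2)=O)=C/CC)=[CH2:3]1)(<-[C-:2]#[O+])<-[P:1](c1ccccc1)(C)C>>[Co:6](<-[C-:2]#[O+])(<-[P:1](C)(c1ccccc1)C)(<-[C-]#[O+])[CH2:3][CH2:5]Cn1c(/c(=C/CC)[nH]c(=O)/c1=C/c1cccc(OC)c1)=O`. The change drawn is an insertion of an alkene into a cobalt-hydrogen bond that gives the linear alkyl. In the starting complex Co6 holds dimethylphenylphosphine and two carbon monoxide ligands. C5-H6 forms, and Co6-H6 and Co6-C5 pass into an agostic contact. The drawn end keeps the phosphine and both carbonyls on Co6 and bonds C3 to it as the alkyl carbon, with C5 now a methylene group carrying the former H6. The drawing omits it, but at the end H6 and C5 are still held by Co6, an agostic contact. At the start the alkene is already lined up with the bond from Co6 to H6. At the start P1 stands opposite H6 on Co6, and at the end it still stands opposite H6. Behind both energies and geometries stands OrbMol v2, which is a neural network potential; OrbMol v2 was fitted to ωB97M-V/def2-TZVPD, and a small network taught at this level on like steps corrected geometries and energies alike. All three points were calculated with paired spins, as a singlet.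

The forecaster had the drawing, the kind of step, the method and a note on the starting form, and no number. The forecaster read the start as a saturated five-coordinate hydride and judged that little reorganisation was needed before H6 migrated. It reasoned that the strongly donating phosphine made the hydride more electron-rich and weakened its bond to the metal, which lowered the barrier a little against an all-carbonyl analogue, while the two small carbonyls added no crowding. It expected H6 to reach the substituted carbon C5, with C3 staying on the metal, and it judged C5 somewhat harder to reach than a bare ethene carbon, which led it to a modest barrier. It pictured the saddle point as a strongly agostic arrangement, with H6 shared between Co6 and C5 and the Co6-H6 bond only slightly stretched. It reasoned that a beta agostic contact from C5-H6, or a nearby ring carbonyl oxygen, partly compensated for the unsaturated product. It judged the bonds made and lost nearly balanced, and it expected mild exothermicity.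

Numbers mean gas-phase electronic energy, measured from the starting form. The calculation yields a barrier that comes to 1.4 kcal/mol and 5.6 kcal/mol for the reverse step. The path was traced from one initial conformer. The forecast of 8.0 kcal/mol for the barrier lay 6.6 kcal/mol too high. The second minimum sits 4.2 kcal/mol below the first. The forecast of -3.0 kcal/mol for the end minus the start turned out 1.2 kcal/mol too high. C5-H6 is 1.65 Å at the saddle point and 1.21 Å in the product form. On C5-H6 in the transition structure the forecaster said 1.62 Å, which is 0.03 Å too short. At the saddle point Co6-H6 measures 1.50 Å; it is 1.47 Å in the reactant form and 1.66 Å in the product form. On Co6-H6 in the transition state the forecaster offered 1.53 Å, which is 0.03 Å too long. In the reactant form Co6-C5 is 2.22 Å, at the saddle point 2.13 Å, in the product form 2.15 Å. C5-C3 is 1.36 Å in the reactant form, 1.40 Å in the transition state and 1.48 Å in the product form. At the transition state Co6-C3 is 2.07 Å, in the product form 1.96 Å. Co6-P1 moves from 2.19 Å through 2.16 Å at the transition state to 2.12 Å. Co6-C2 comes to 1.78 Å in the transition state, against 1.76 Å in the reactant form and 1.81 Å in the product form. In one direction, forward or back, the barrier is near the error of the method. Zero-point energy is missing from the electronic energies, and a hydrogen moves in this step. Forms with the ligands rearranged were not computed. This is a single step of the cycle, from a complex treated as already formed. No other reactive group of the molecule was tested. The calculation did not choose which carbon ends on cobalt; the drawing set it.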